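The bonds to be made and broken are read off `CC(C)(C)[C:8](/[CH:5]=[N:4]/C)=[C:1](\C)[CH3:6]>>CC(C)(C)/[C:8](=[CH:5]/[NH:4]C)[C:1](C)=[CH2:6]`: H6-N4 forms and H6-C6 breaks. As drawn, from left to right, this step is a [1,5] sigmatropic shift of hydrogen from a methyl group, cis to the imine carbon and facing the lone pair of nitrogen, to the nitrogen of a 1-azadiene, giving a dienamine. The reactant is an open-chain molecule with no formal charge, and its conjugated chain runs from N4 through C5 and C8 to C1. In this chain, a double bond joins N4 to C5, a single bond joins C5 to C8, and another double bond joins C8 to C1. N4 carries a methyl group, which stands trans to C8 across the double bond to C5. C5 bears one hydrogen, and C8 carries a tert-butyl group. C1 carries two methyl groups, and the one with C6 as its carbon holds H6. The product is the dienamine, also open-chain and with no formal charge, in which N4 bears the former H6 and C6 is a methylene end with two hydrogens. Along the chain from N4 to C6, the drawing places the double bonds differently: C5-N4 drops to a single bond, C8-C5 rises to a double bond, C1-C8 drops to a single bond, and C6-C1 rises to a double bond. Across the double bond between C8 and C5, the tert-butyl group stands trans to N4. Everything here is at B3LYP-D3(BJ)/def2-SVP in the gas phase, the geometries and harmonic frequencies too; a reaction energy here is the product side's energy less the reactant side's, taken between the reactant and the product, each at its lowest located minimum; in this class one molecule becomes another. In electronic energy the reaction energy is -2.8 kcal/mol, with zero-point energy -2.1 kcal/mol: this step's correction comes to +0.7 kcal/mol. Every vibration keeps some energy even at absolute zero, its zero-point energy; the number of molecules stays the same, so no free motion is traded for vibration: the correction comes from vibrations that have grown stiffer or softer. Taking every class together, over 14,077 computed steps in which one molecule becomes another, none larger than 26 non-hydrogen atoms, around a median of 0.0 kcal/mol, four in five of the corrections lie from -0.9 kcal/mol to +1.8 kcal/mol; for any such step of a class not counted here the electronic reaction energy stands as the estimate; margin 1.8 kcal/mol. Narrowed to this class (71 counted steps) the median correction is +0.9 kcal/mol and four in five fall between +0.8 kcal/mol and +1.2 kcal/mol; this step lies under that range. On a further step of the class the estimate of the reaction energy with zero-point energy is its electronic reaction energy plus 0.9 kcal/mol, give or take 0.3 kcal/mol, as far as that range reaches from the median; neither margin says how accurate a reaction energy is at this level: each measures the spread of the correction. Here the rule by the count of molecules leaves -2.8 kcal/mol as it stands, and the calculation gives -2.1 kcal/mol: a gap of 0.7 kcal/mol, inside that rule's margin of 1.8 kcal/mol. The class's rule, worked likewise: -2.8 kcal/mol plus 0.9 kcal/mol gives -1.9 kcal/mol, 0.2 kcal/mol from the computed -2.1 kcal/mol, inside the class's margin of 0.3 kcal/mol; the nearer estimate is the class's; since the class's margin is the longer side of the class's range, a step beyond the end nearer the median can still lie inside that margin.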